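`FC(F)[C:7]1=[C:8](Cl)[CH2:4][C:5](=[O:1])[CH2:6]1`

The bonds to account for are C4-C5 and C6-C5, in the reaction `FC(F)[C:7]1=[C:8](Cl)[CH2:4][C:5](=[O:1])[CH2:6]1>>[O+:1]#[C-:5].FC(F)[C:7]([C:8](Cl)=[CH2:4])=[CH2:6]`. The step drawn here, read from left to right, is a cheletropic loss of carbon monoxide from a cyclic ketone to a diene. The reactant is a five-membered cyclic ketone whose ring runs through C5, C4, C8, C7 and C6, with a double bond between C8 and C7. The carbonyl carbon C5 carries O1 and stands between two methylene groups, C4 and C6. C8, joined to C4, bears a chlorine atom; C7, joined to C6, bears a difluoromethyl group. Both named bonds break, and C5 leaves with O1 as carbon monoxide. C5-O1 is a double bond in the ketone and is drawn as a triple bond in the product, with a formal positive charge on O1 and a formal negative charge on C5. The second product is an open-chain diene: C4-C8 rises to a double bond, C7-C6 rises to a double bond, and C8-C7 drops to a single bond. C4 and C6 are the methylene ends of this diene, and C8 and C7 are its inner carbons. Nothing was optimised in a solvent model: the gas-phase geometries are kept, and the energy in such a model is computed on them as they are; each barrier stands above the reactant at its lowest located minimum; the barriers told here are electronic energies, all at B3LYP-D3(BJ)/def2-SVP. For this step a barrier of 55.6 kcal/mol in the gas phase stands beside one of 56.6 kcal/mol in a conductor-like polarizable continuum model of toluene; that makes a shift of +1.0 kcal/mol. Among the steps counted for the class, 453 in all, this change of medium moves the barrier by +1.1 kcal/mol in the median; +0.6 kcal/mol to +1.4 kcal/mol covers eight of ten steps; this step is one of the counted; it lies within that span. As for a further step of this class, the barrier in the conductor-like model of toluene is estimated as the one in the gas phase plus 1.1 kcal/mol, the margin being 0.5 kcal/mol (so far does the span reach from its median); the margin is on the shift alone, not on how true the continuum model is. For the step at hand, 55.6 kcal/mol plus 1.1 kcal/mol gives 56.7 kcal/mol, while the conductor-like model of toluene gives 56.6 kcal/mol, a distance of 0.1 kcal/mol, inside the margin; the barrier in the gas phase, left as it is, lies 1.0 kcal/mol from the value computed in the conductor-like model of toluene.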